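You asked: how far does the barrier of this step differ from one level of theory to another?

Start with the ring of atoms in which the bonds change, and read it off the reaction as drawn: `C1CC1[C:6]([CH:5]=[CH2:9])=[CH2:7].C[C:4]([N+](=O)[O-])=[CH2:3]>>C[C@@:4]1([N+](=O)[O-])[CH2:9][CH:5]=[C:6](C2CC2)[CH2:7][CH2:3]1`. At the saddle point the reacting atoms form a ring of six: C3, C4, C9, C5, C6 and C7. The diene `[CH2:9]=[CH:5][C:6](=[CH2:7])C1CC1` brings C7, C6, C5 and C9, with the cyclopropyl group on C6. The partner `[CH2:3]=[C:4](C)[N+](=O)[O-]` brings C4 and C3, with the methyl and nitro groups on C4. C9 and C7 are the two methylene ends of the diene, and C3 is the methylene end of the partner. Two bonds form, C9-C4 and C7-C3. C5-C6 rises to a double bond, C9-C5 drops to a single bond, C6-C7 drops to a single bond and C4-C3 drops to a single bond. The step drawn here, read from left to right, is a Diels-Alder reaction. The saddle point is endo, with the nitro group as reference.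

That saddle point and the minima on both sides were optimised at B3LYP-D3(BJ)/def2-SVP, the geometry's own level; each other level is a single point on those geometries. Three questions are open. How high is the barrier at the geometry's own level? What does going to each other level do to it? What reaction energy does each level give?

Energies are given in electronic energy at B3LYP-D3(BJ)/def2-SVP in the gas phase and a barrier is counted from the separated molecules, unless something else is named. Take the shifts to begin with. One other level carries another basis set with the same functional. Set against B3LYP-D3(BJ)/def2-SVP, B3LYP-D3(BJ)/6-31G(d)//B3LYP-D3(BJ)/def2-SVP moves the barrier, counted from the separated molecules, by 0.3 kcal/mol: the two values count as about the same; both barriers are in electronic energy in the gas phase. The remaining level carries another functional and another basis set. Set against B3LYP-D3(BJ)/def2-SVP, ωB97X-D/6-311+G(d,p)//B3LYP-D3(BJ)/def2-SVP raises the barrier, counted from the separated molecules, by 6.8 kcal/mol; both barriers are in electronic energy in the gas phase.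

Now the barriers themselves: on the geometries optimised at B3LYP-D3(BJ)/def2-SVP, the saddle point's and those of the minima on both sides, the barrier in electronic energy above the separated molecules in the gas phase comes to 6.5 kcal/mol at B3LYP-D3(BJ)/def2-SVP, 6.2 kcal/mol at B3LYP-D3(BJ)/6-31G(d) and 13.3 kcal/mol at ωB97X-D/6-311+G(d,p).

Last comes the energy between the two sides of the drawn step, with the same three levels in the same order. The calculation gives a reaction energy of -50.0 kcal/mol between the separate, relaxed molecules of the two sides, in electronic energy at B3LYP-D3(BJ)/def2-SVP in the gas phase. Next stands a reaction energy of -49.3 kcal/mol between the separate, relaxed molecules of the two sides, in electronic energy at B3LYP-D3(BJ)/6-31G(d)//B3LYP-D3(BJ)/def2-SVP in the gas phase. The third value is a reaction energy of -52.5 kcal/mol between the separate, relaxed molecules of the two sides, in electronic energy at ωB97X-D/6-311+G(d,p)//B3LYP-D3(BJ)/def2-SVP in the gas phase.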